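In `O=[C:2]1[CH2:6]/[C:9](=C/c2ncco2)[O:3]1>>O=[C:2]=[O:3].C(c1ncco1)=[C:9]=[CH2:6]`, the bonds C6-C2 and O3-C9 have to break, and C6-C9 and C2-O3 each rise to a double bond.

The step drawn here, read from left to right, is a loss of carbon dioxide from a 4-alkylidene beta-lactone to an allene.

The reactant `O=[C:2]1[CH2:6]/[C:9](=C/c2ncco2)[O:3]1` holds a four-membered ring of C2, C6, C9 and O3. C2 is the carbonyl carbon of this ring, bonded to an exocyclic oxygen, to O3 and to C6. C6 is a methylene carbon standing between C2 and C9. C9 carries O3 and C6 and is joined by a double bond to a methine carbon outside the ring. That methine carbon bears one hydrogen and an oxazole ring, attached through the oxazole carbon that lies between its nitrogen and its oxygen. The product side consists of two separate molecules. One is carbon dioxide, `O=[C:2]=[O:3]`, in which C2 is bonded to O3 and to the former carbonyl oxygen. The other is the allene `[CH2:6]=[C:9]=Cc1ncco1`, in which C6 is a terminal methylene end, C9 is the central carbon, and the methine carbon with its oxazole ring is the opposite end. C9 has two carbon neighbours here and O3 has only C2 as its partner.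

The two levels differ in how the energy is computed, not in the structures: the geometries are those of B3LYP-D3(BJ)/def2-SVP; by reaction energy is meant the difference between the separate, relaxed molecules of the two sides; the comparison is of electronic energies in the gas phase. At M06-2X/def2-TZVP this step's reaction energy is -0.8 kcal/mol; at ωB97M-V/def2-TZVP it is 0.7 kcal/mol: the reaction energy shifts by +1.5 kcal/mol; the two levels give the reaction energy opposite signs. Within the class, over 60 counted steps, the median shift is +1.5 kcal/mol and eight of ten fall between +1.3 kcal/mol and +2.1 kcal/mol; this step, one of those counted, lies inside that span. With a further step of this class in hand, add 1.5 kcal/mol to the value at M06-2X/def2-TZVP, and the result estimates that step's reaction energy at ωB97M-V/def2-TZVP, give or take 0.6 kcal/mol, as far as that span reaches from the median; that margin is on the change of level alone. Worked on this step, -0.8 kcal/mol plus 1.5 kcal/mol makes 0.7 kcal/mol: the value at ωB97M-V/def2-TZVP, to the tenth.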